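The ring of `CCC[C:2]1=[C:9](C(F)(F)F)[CH2:4][O:6][C:8](=O)[CH2:3]1` carries a propyl group on C2 and a trifluoromethyl group on C9, the two carbons of its ring double bond. C3 stands between C2 and the ester carbon C8, and C4 stands between C9 and the ester oxygen O6. The step as drawn is `CCC[C:2]1=[C:9](C(F)(F)F)[CH2:4][O:6][C:8](=O)[CH2:3]1>>CCC[C:2]([C:9](C(F)(F)F)=[CH2:4])=[CH2:3].O=[C:8]=[O:6]`. As drawn, from left to right, this step is a retro-hetero-Diels-Alder loss of carbon dioxide from a 3,6-dihydro-2-pyranone to a diene.

Which bonds change? C3-C8 and C4-O6 break. C3-C2, C9-C4 and O6-C8 each rise to a double bond, and C2-C9 drops to a single bond.

How high should the climb be? The forecaster pictured a single cyclic transition state. It reasoned that the trifluoromethyl group beside C4 would hold the C4-O6 cleavage behind the C3-C8 cleavage. The forecaster thought that C4 would resist carrying partial positive character. It expected this unevenness to cost a little. The forecaster judged that the substituents would not bring the barrier much below that of the bare ring.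

And the energy balance? The forecaster reasoned that two sigma bonds would be traded for a new carbon-carbon pi bond and the second carbon-oxygen pi bond of carbon dioxide. It expected conjugation in the product diene to add to that gain. The forecaster thought the two adjacent substituents on the diene would temper it. It concluded that the step would end downhill in electronic energy.

How high is the barrier? Unless something else is named, an energy here is an electronic energy at ωB97M-V/def2-TZVP on geometries from B3LYP-D3(BJ)/def2-SVP in the gas phase, and a barrier is counted from the reactant at its lowest located minimum. The calculation gives a barrier of 44.0 kcal/mol in electronic energy above the reactant at its lowest located minimum at ωB97M-V/def2-TZVP//B3LYP-D3(BJ)/def2-SVP in the gas phase. The blind forecast of 38.0 kcal/mol for the barrier in electronic energy above the reactant at its lowest located minimum at ωB97M-V/def2-TZVP//B3LYP-D3(BJ)/def2-SVP in the gas phase lies 6.0 kcal/mol under the calculated value.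

What does the kind of energy do to that height? Zero-point energy is the vibrational energy that a molecule keeps even at absolute zero. With that term included, the climb comes out as a barrier of 41.5 kcal/mol in electronic energy with zero-point energy above the reactant at its lowest located minimum at ωB97M-V/def2-TZVP//B3LYP-D3(BJ)/def2-SVP in the gas phase. Next comes a barrier of 41.6 kcal/mol in enthalpy above the reactant at its lowest located minimum at ωB97M-V/def2-TZVP//B3LYP-D3(BJ)/def2-SVP in the gas phase. The step after that brings a barrier of 41.5 kcal/mol in free energy (harmonic, 1 atm) above the reactant at its lowest located minimum at ωB97M-V/def2-TZVP//B3LYP-D3(BJ)/def2-SVP in the gas phase. Going from electronic energy to free energy (harmonic, 1 atm) at B3LYP-D3(BJ)/def2-SVP in the gas phase lowers the barrier, counted from the reactant at its lowest located minimum, by 2.5 kcal/mol. Handling the low modes differently gives a barrier of 41.4 kcal/mol in free energy (low modes after Grimme, 1 atm) above the reactant at its lowest located minimum at ωB97M-V/def2-TZVP//B3LYP-D3(BJ)/def2-SVP in the gas phase. A change of standard state brings a barrier of 41.5 kcal/mol in free energy (harmonic, 1 M) above the reactant at its lowest located minimum at ωB97M-V/def2-TZVP//B3LYP-D3(BJ)/def2-SVP in the gas phase. Its low-mode counterpart is a barrier of 41.4 kcal/mol in free energy (low modes after Grimme, 1 M) above the reactant at its lowest located minimum at ωB97M-V/def2-TZVP//B3LYP-D3(BJ)/def2-SVP in the gas phase.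

From where is the climb counted? The minimum at the reactant end of the path is a starting point of its own, and from it the calculation has a barrier of 43.9 kcal/mol in electronic energy above the minimum at the reactant end of the path at ωB97M-V/def2-TZVP//B3LYP-D3(BJ)/def2-SVP in the gas phase.

Where does the step lead? The path ends with a -0.6 kcal/mol reaction energy in electronic energy between the minima at the two ends of the path at ωB97M-V/def2-TZVP//B3LYP-D3(BJ)/def2-SVP in the gas phase. Its ends also show a -0.6 kcal/mol reaction energy in electronic energy between the minima at the two ends of the path at B3LYP-D3(BJ)/def2-SVP in the gas phase. The two sides come to a 3.1 kcal/mol reaction energy in electronic energy between the separate, relaxed molecules of the two sides at ωB97M-V/def2-TZVP//B3LYP-D3(BJ)/def2-SVP in the gas phase. The blind forecast of -8.0 kcal/mol for the reaction energy in electronic energy between the separate, relaxed molecules of the two sides at ωB97M-V/def2-TZVP//B3LYP-D3(BJ)/def2-SVP in the gas phase lies 11.1 kcal/mol under the calculated value.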